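The bonds to be made and broken are those between the named atoms of `C[C:5](N)=[N+:1]=[CH-:9].[CH4:2]>>C[CH:5](N)/[N:1]=[CH:9]\[CH3:2]`. The steps classed with this one are steps that start from two molecules, taken from a public data set and computed anew; they share one pattern of bonds with it: a carbon-carbon bond forms, a carbon-hydrogen bond forms, a carbon-hydrogen bond breaks and a carbon-nitrogen double bond becomes a single bond. In the steps of one class the same bonds change and the same ones share an atom; the members have at most 10 non-hydrogen atoms. C2-H2 breaks in methane, whose one carbon is C2 and of whose four hydrogens H2 is the one transferred. The other molecule holds the chain C5, N1, C9, joined by two consecutive double bonds. N1 carries a formal positive charge. C9 carries a formal negative charge and one hydrogen. C5 stands at the other end of the chain from C9 and bears a methyl group and an amino group. C2-C9 forms, which links the methyl fragment of methane to the negatively charged end of the chain. H2 passes to the opposite end, where C5-H2 forms. C5-N1 drops to a single bond, and the formal charges of N1 and C9 are gone in the drawn product, a neutral molecule. That product is an imine whose double bond joins N1 to C9, drawn with C2 and C5 on one side of it. C9 now bears a methyl group and one hydrogen; C5 is a saturated carbon bearing a methyl group, an amino group, the former H2 and N1. On geometries from B3LYP-D3(BJ)/def2-SVP throughout: electronic energies in the gas phase, with barriers from the separated molecules. This step's barrier is 41.7 kcal/mol at B3LYP-D3(BJ)/def2-SVP and 44.8 kcal/mol at ωB97M-V/def2-TZVP: it moves by +3.1 kcal/mol. Over 78 steps of the class, computed alike, that change has a median of +3.1 kcal/mol; its middle eight tenths run from +1.0 kcal/mol to +6.3 kcal/mol: this step lies inside that span. A median move of +3.1 kcal/mol is less than the scatter around it: the allowance counts for more than the median; for a next step computed alike expect the barrier at ωB97M-V/def2-TZVP within 3.2 kcal/mol of its barrier at B3LYP-D3(BJ)/def2-SVP plus the class's median: eight of ten or more of the counted steps lay inside. This step itself: 41.7 kcal/mol at B3LYP-D3(BJ)/def2-SVP against 44.8 kcal/mol at ωB97M-V/def2-TZVP, 3.1 kcal/mol apart; with the median added 44.8 kcal/mol, 0.0 kcal/mol apart: within the allowance. The 78 steps counted include this step.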